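Look first at what sits on the reacting atoms. The dipole `C[C:6]#[N+:9][O-:2]` carries a methyl group on C6, a formal positive charge on N9 and a formal negative charge on O2. The alkene `C[C:1](C)=[CH:5]C=O` has two methyl groups on C1, while C5 bears one hydrogen and the aldehyde group. Which bonds must be made? C6-C5 forms and O2-C1 forms, so a ring closes, and you get `C[C:6]1=[N:9][O:2][C:1](C)(C)[C@@H:5]1C=O`, with the aldehyde group on the ring carbon C5. At the saddle point the reacting atoms make a ring of five, and the path treated is the one with the aldehyde's carbonyl group s-trans to the reacting C1-C5 double bond.

How high would you put the climb with nothing but the drawings? The forecaster reasoned that both partners give up their pi systems before the new bonds pay back. It reasoned that the dipole is a reactive one and that the aldehyde's conjugation should help. It thought that the two methyl groups on C1 would push the barrier above that of the simplest alkenes. For the reaction energy, the forecaster argued that two pi bonds are traded for two sigma bonds and a stable heterocycle, so the value should be strongly negative. The lost conjugation with the aldehyde and the new quaternary centre were expected to take a little back.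

Before any number, fix the convention: barriers are counted from the separated molecules; unless something else is named they are given in electronic energy, in the gas phase, at ωB97M-V/def2-TZVP//B3LYP-D3(BJ)/def2-SVP. For this saddle point the calculation finds a 9.2 kcal/mol barrier in electronic energy above the separated molecules at ωB97M-V/def2-TZVP//B3LYP-D3(BJ)/def2-SVP in the gas phase. On the height of that climb, the blind forecast of 14.0 kcal/mol for the barrier in electronic energy above the separated molecules at ωB97M-V/def2-TZVP//B3LYP-D3(BJ)/def2-SVP in the gas phase lies 4.8 kcal/mol over the calculated value. The blind forecast of -42.0 kcal/mol for the reaction energy in electronic energy between the separate, relaxed molecules of the two sides at ωB97M-V/def2-TZVP//B3LYP-D3(BJ)/def2-SVP in the gas phase lies 4.5 kcal/mol over the calculated value.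

Is that the only number you may call the barrier? Walk through the kinds of energy. With vibrations in their ground states included, going from electronic energy to electronic energy with zero-point energy at B3LYP-D3(BJ)/def2-SVP in the gas phase moves the barrier, counted from the separated molecules, by 1.0 kcal/mol, which counts as about the same. The enthalpy of activation is the heat content of the saddle point minus that of the starting molecules, thermal energy included. For that quantity, going from electronic energy to enthalpy at B3LYP-D3(BJ)/def2-SVP in the gas phase moves the barrier, counted from the separated molecules, by 0.2 kcal/mol, which counts as about the same. What about free energy? Here going from electronic energy to free energy (harmonic, 1 atm) at B3LYP-D3(BJ)/def2-SVP in the gas phase raises the barrier, counted from the separated molecules, by 13.3 kcal/mol. Treat the low modes differently, and you have a 22.7 kcal/mol barrier in free energy (low modes after Grimme, 1 atm) above the separated molecules at ωB97M-V/def2-TZVP//B3LYP-D3(BJ)/def2-SVP in the gas phase. Change the standard state, and the harmonic value you quote is a 20.6 kcal/mol barrier in free energy (harmonic, 1 M) above the separated molecules at ωB97M-V/def2-TZVP//B3LYP-D3(BJ)/def2-SVP in the gas phase.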